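`CO[B:8](OC)[CH2:4][C:3]#[CH:1].FC[CH:5]=[O:7]`

Look at the reacting atoms with me and read what sits on them. Boron B8 carries two methoxy groups and the methylene carbon C4. C4 is bonded to C3, and C3 is joined by a triple bond to the terminal carbon C1. In the aldehyde, the carbonyl carbon C5 carries a fluoromethyl group and one hydrogen, with O7 as its oxygen. Here is the step as drawn: `CO[B:8](OC)[CH2:4][C:3]#[CH:1].FC[CH:5]=[O:7]>>CO[B:8](OC)[O:7][C@@H:5](CF)[CH:1]=[C:3]=[CH2:4]`. As drawn, from left to right, this step is a propargylboration of an aldehyde, in which the far end of the triple bond takes the carbonyl carbon over a ring of six.

Which bonds must change? Two bonds form, C1-C5 and B8-O7, and C4-B8 breaks. C3-C4 rises to a double bond, and O7-C5 drops to a single bond. As drawn, C3 ends up double-bonded to both C1 and C4.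

What would you expect from these groups? The forecaster reasoned that the methoxy lone pairs would blunt the Lewis acidity of boron and raise the barrier. The fluoromethyl group should make C5 more electrophilic and partly compensate. Bonding at the sp carbon C1 should add a cost, since the triple bond would have to bend. The forecaster concluded with one figure for the barrier from that balance. On the sequence, the forecaster reasoned that boron would reach for O7 first, since that contact should organise the ring. It thought that C4-B8 would break last, once electron flow through the triple bond completed the change. The forecaster concluded that the transition state would sit centrally on the path. It expected one stage, with no hidden intermediate.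

Now to the calculation, and two conventions first. Unless something else is named, an energy here is an electronic energy at B3LYP-D3(BJ)/def2-SVP in the gas phase, and a barrier is counted from the complex of the two partners. The bond orders are of Wiberg's kind, in the IAO basis.

Watch C1-C5, B8-O7 and C4-B8 on the climb. At 26% of the stretch of the path in which the bonds change the electronic energy at B3LYP-D3(BJ)/def2-SVP in the gas phase is 8.6 kcal/mol above the complex of the two partners, with C1-C5 at 2.59 Å (bond order 0.08), B8-O7 at 1.84 Å (0.39), C4-B8 at 1.65 Å (0.83).

Where does the transition state lie? The transition state comes at 47% of the stretch of the path in which the bonds change. The blind forecast that the transition state would be central does not hold: the three forming and breaking bonds have made 35% of their change in bond order at the transition state, on average: by that measure (under 40% early, over 60% late) it is early; where it lies on the way, in per cent of the stretch, is another measure.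

How high is that saddle point? You get a barrier of 14.1 kcal/mol in electronic energy above the complex of the two partners at ωB97M-V/def2-TZVP//B3LYP-D3(BJ)/def2-SVP in the gas phase. The path's own profile has a barrier of 10.8 kcal/mol in electronic energy above the complex of the two partners at B3LYP-D3(BJ)/def2-SVP in the gas phase. The blind forecast of 20.0 kcal/mol for the barrier in electronic energy above the complex of the two partners at B3LYP-D3(BJ)/def2-SVP in the gas phase came out 9.2 kcal/mol too high.

Do the bonds change together or one after the other? The blind forecast that B8-O7 would change before C4-B8 along the path holds: along the path C4-B8 lags behind B8-O7. Taking the bonds by label, B8-O7 is half changed at 40% of the stretch of the path in which the bonds change, and C4-B8 is half changed at 65% of that stretch. C1-C5 is half changed at 61% of that stretch.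

And how many stages does the path have? The blind forecast that the path would run in one stage holds: the path runs in one stage.

Now read C1-C5, B8-O7 and C4-B8 once more, on the other side of the saddle point. At 77% of the stretch of the path in which the bonds change the electronic energy at B3LYP-D3(BJ)/def2-SVP in the gas phase is 6.3 kcal/mol below the complex of the two partners, with C1-C5 at 1.72 Å (bond order 0.79), B8-O7 at 1.44 Å (0.94), C4-B8 at 2.01 Å (0.30).

The point at 77% of that stretch is not the path's end: its energy stands 34.1 kcal/mol above the minimum at the product end of the path. The calculation gives a reaction energy of -40.4 kcal/mol in electronic energy between the minima at the two ends of the path at B3LYP-D3(BJ)/def2-SVP in the gas phase.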